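The forecaster's first thought was that the amino group would shift from one carbon to its neighbour. The forecaster pictured a bridged arrangement in which the nitrogen would be partly bonded to both carbons at once.

The drawn structures set the frame. The reactant is `CC(C)=C(N)[C-]=[NH2+]` and the product is `CC(C)(N)C#CN`. With labels the step is `C[C:6](C)=[C:8]([C-:3]=[NH2+:1])[NH2:7]>>C[C:6](C)([C:8]#[C:3][NH2:1])[NH2:7]`. The amino nitrogen N7 sits on C8 in the reactant and on C6 in the product. So C6-N7 forms and N7-C8 breaks. C6 carries two methyl groups on both sides. The reactant is drawn with a negative formal charge on C3 and a positive one on N1, while the product is drawn with no formal charges. The three atoms C6, N7 and C8 make up a ring of three at the saddle point.

The forecaster reasoned that a shift of this kind should be difficult, since the nitrogen would have to keep its bonding pair inside a three-membered arrangement while the carbon skeleton would have to change shape at C8 and C3. It reasoned that the two methyl groups should help C6 take up the nitrogen, and that the push from the carbanion should keep C8 supplied with electrons. The forecaster concluded that the barrier would still be a serious obstacle. The forecaster expected the neutral product to be clearly the more stable side. It reasoned that this should hold the new bond long and the old bond only partly stretched at the saddle point. The forecaster thought the bridging geometry would pull the other way, and it judged that the transition state would be central.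

Now the geometry that the calculation gives. The saddle point shows 1.88 Å for C6-N7 and 1.50 Å for N7-C8 at the transition state. To ask how far each bond has changed, a convention is needed: the charges are IAO charges and the bond orders are of Wiberg's kind, in the IAO basis, at B3LYP-D3(BJ)/def2-SVP on the data set's geometries. On the new bond, C6-N7 stands at 48% of its change in bond order at the transition state. On the old bond, N7-C8 stands at 21% of its change in bond order. For the pair, on average the two forming and breaking bonds stand at 35% of their change in bond order. The charges in the three-membered ring come next: the calculation gives a charge of 0.23 e on C6, a charge of -0.41 e on N7 and a charge of -0.15 e on C8.

Next the energies, and the convention comes with them: barriers are counted from the reactant as the data set optimised it on its own; unless something else is named they are given in electronic energy, in the gas phase, at B3LYP-D3/TZVP. The energies are the RGD1 data set's own, at B3LYP-D3/TZVP; the set assigned the saddle point to this reaction with a trained classifier and reports no path followed from it at a DFT level; bond orders and charges are ours, at B3LYP-D3(BJ)/def2-SVP on the data set's geometries. For the forward direction the calculation gives a barrier of 57.6 kcal/mol in electronic energy at B3LYP-D3/TZVP in the gas phase (above the reactant as the data set optimised it on its own). Between the two sides it gives a reaction energy of -5.0 kcal/mol in electronic energy at B3LYP-D3/TZVP in the gas phase (between the molecules of the two sides, each as the data set optimised it on its own). For the way back it gives a reverse barrier of 62.5 kcal/mol in electronic energy at B3LYP-D3/TZVP in the gas phase (above the product as the data set optimised it on its own).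

The verdicts go item by item. On the height of the climb: the blind forecast of 32.0 kcal/mol for the barrier in electronic energy at B3LYP-D3/TZVP in the gas phase (above the reactant as the data set optimised it on its own) came out 25.6 kcal/mol too low. On the forming bond: the blind forecast of 2.05 Å for C6-N7 at the transition state came out 0.17 Å too long. On the breaking bond: the forecast of 1.75 Å for N7-C8 came out 0.25 Å too long. On where the saddle point stands: the blind forecast that the transition state would be central does not hold: the transition state is early.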